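The question is how high the barrier of the step `n1cc2ccccc2c(c1[C@@](OCC(F)(F)F)([O-:6])[NH2+:9]CCC)S.[nH:10]1cccc[c:7]1=[O:1]>>c1(S)c2ccccc2cnc1[C@]([OH:6])(OCC(F)(F)F)[NH:9]CCC.[OH:1][c:7]1[n:10]cccc1` stands and how long N9-H9 and N10-H10 are at its transition state. The forecaster could see the structures, the bonds that change, the level and the medium; it could see no number of the calculation.

The drawing shows a proton relay through 2-pyridone which converts a zwitterionic tetrahedral adduct into the neutral one. In the substrate, N9 bears H9 and a formal positive charge, and O6 bears a formal negative charge; both atoms sit on the same carbon. In the pyridone, N10 bears H10 and C7 bears O1. Two bonds form, O6-H10 and H9-O1, and two break, N9-H9 and N10-H10, while O1-C7 becomes a single bond as drawn.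

The forecaster reasoned that separated charges would be very costly in the gas phase. It expected the oxide to be a fierce base and the ammonium a strong acid. The forecaster judged that neutralising both charges should be strongly downhill even after paying for the hydroxypyridine form. The forecaster concluded that the step should be very early. It reasoned that the loss of zero-point energy in the two moving protons might shrink the barrier further. The forecaster argued that the oxide would pull strongly on H10, so N10-H10 should be stretched well beyond its normal length. The ammonium proton H9 should move less, because the pyridone oxygen should turn basic only on losing the proton at its ring nitrogen. N9-H9 should therefore be lengthened only moderately.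

The source of both geometries and energies is OrbMol v2, which is a neural network potential. Energies are gas-phase free energy (1 atm, 298 K, Grimme's treatment of low modes), measured from the minimum on the reactant side; at the reactant end the molecules lie together as a single complex. The energy balance of the step is a reaction energy that comes to -1.8 kcal/mol between the two end minima, where the products lie together as one complex. At this level, and between these two complexes, the step is less downhill than the forecaster expected. The step has a barrier of 2.5 kcal/mol. The blind guess of 3.0 kcal/mol for the barrier lay 0.5 kcal/mol too high. The start is one located arrangement of the partners, in one conformer, which need not be the lowest.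

Next come the two bonds that form. On this side of the saddle point, H9-O1 at the saddle point, 1.37 Å, is longer than O6-H10, 1.16 Å. The finished bonds show O6-H10 measuring 0.99 Å in the path's last minimum and H9-O1 measuring 1.00 Å at the path's product end. GFN2-xTB provided the Wiberg bond orders. The forming pair carries a bond order of 0.48 for O6-H10 in the transition structure and a bond order of 0.28 for H9-O1. The breaking pair carries a bond order of 0.60 for N9-H9 and a bond order of 0.38 for N10-H10. The carbon-oxygen bond of the pyridone shows a bond order of 1.36 for O1-C7.

The lengths of the breaking bonds answer the second part of the question. At the ammonium nitrogen, the optimised structures give N9-H9 measuring 1.05 Å at the path's start and N9-H9 measuring 1.15 Å in the transition structure. The guess of 1.13 Å for N9-H9 was 0.02 Å too short. At the ring nitrogen of the pyridone, the computation finds an N10-H10 separation of 1.04 Å at the start of the path and N10-H10 measuring 1.33 Å at the saddle. The guess of 1.25 Å for N10-H10 was 0.08 Å too short. The potential was fitted to ωB97M-V in def2-TZVPD. A shift fitted to DFT on related steps lowered the energy of the saddle point by three tenths of a kcal/mol.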